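Student: Given `CC(=O)[N:3]=[S@@:8](C1CC1)[CH2:9][CH:4]=[CH2:5]>>CC(=O)[N:3]([CH2:5][CH:4]=[CH2:9])[S:8]C1CC1`, how does this step run, and how high is its barrier?

Tutor: Start with what the left side shows. N3 carries the acetyl group and is double-bonded to S8. S8 also carries the cyclopropyl ring and the allyl chain, which is attached through C9. Along that chain C9 is bonded to C4, and C4 is double-bonded to the terminal carbon C5. On the right side, N3 holds the acetyl group, S8 and C5, while S8 keeps its cyclopropyl ring.

So read the changes off the drawing: C5-N3 forms and C9-S8 breaks. C4-C9 rises to a double bond, and C5-C4 and N3-S8 each drop to a single bond.

As drawn, from left to right, this step is a [2,3] rearrangement of an allyl sulfilimine to an N-allyl sulfenamide.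

Before any calculation, here is what a forecaster reasoned from these structures. The forecaster reasoned that the allyl group would move through a single transition state with no intermediate, in one stage. The forecaster judged the right-hand compound considerably more stable than the left-hand one, so the transition state should sit early. The forecaster expected C9-S8 to change before C5-N3. It reasoned that C9-S8 would be a weak bond with a good leaving tendency. The forecaster also guessed a figure for the barrier, and it reasoned that the heteroatoms would pre-organize the system.

Now to the numbers, with two conventions settled. For the energies, the level is B3LYP-D3(BJ)/def2-SVP in the gas phase and the energies are given in electronic energy, unless something else is named; a barrier is counted from the minimum at the reactant end of the path. For the bonds, by bond order is meant the Wiberg bond order in the IAO basis, by charge the IAO charge.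

Take the overall shape of the path next. The blind forecast that the path would run in one stage holds: the path has a single stage.

Where does the transition state lie? The transition state lies at 44% of the stretch of the path in which the bonds change. On its position as judged by the bonds, the blind forecast that the transition state would be early holds: judged by how far the bond changes have come at the transition state, 36% on average (under 40% early, over 60% late), the transition state is early; the per cent of the stretch says where it lies on the way, which is another measure.

How high is the climb? In the calculation, the climb comes out as a 22.4 kcal/mol barrier in electronic energy above the minimum at the reactant end of the path at ωB97M-V/def2-TZVP//B3LYP-D3(BJ)/def2-SVP in the gas phase. The path's own profile carries a 12.5 kcal/mol barrier in electronic energy above the minimum at the reactant end of the path at B3LYP-D3(BJ)/def2-SVP in the gas phase. The blind forecast of 20.0 kcal/mol for the barrier in electronic energy above the minimum at the reactant end of the path at B3LYP-D3(BJ)/def2-SVP in the gas phase was 7.5 kcal/mol too high.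

Keep your eye on N3 and S8 next, and on the carbons C5 and C9 that face them. At 50% of the stretch of the path in which the bonds change the electronic energy at B3LYP-D3(BJ)/def2-SVP in the gas phase is 12.2 kcal/mol above the minimum at the reactant end of the path, with C5-N3 at 2.21 Å (bond order 0.33), C9-S8 at 2.36 Å (0.42).

Do the two bonds change together or one after the other? The blind forecast that C9-S8 would change before C5-N3 along the path holds: along the path C5-N3 lags behind C9-S8. For C9-S8 the mark is this: C9-S8 is half changed at 48% of the stretch of the path in which the bonds change. For the new bond the mark is this: C5-N3 is half changed at 63% of that stretch.

Now look once more at C5-N3 and C9-S8. At 97% of the stretch of the path in which the bonds change the electronic energy at B3LYP-D3(BJ)/def2-SVP in the gas phase is 12.1 kcal/mol below the minimum at the reactant end of the path, with C5-N3 at 1.54 Å (bond order 0.91), C9-S8 at 2.78 Å (0.05).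

Note that the point at 97% of that stretch is not the path's end: its energy stands 15.8 kcal/mol above the minimum at the product end of the path. The calculation gives a -27.9 kcal/mol reaction energy in electronic energy between the minima at the two ends of the path at B3LYP-D3(BJ)/def2-SVP in the gas phase. Oxidised sulfur needs a larger basis than def2-SVP. This step's reaction energy is better taken from ωB97M-V/def2-TZVP, which on the same geometries gives -21.1 kcal/mol.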